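As drawn in `C[O:8][CH:3](C)C.N[CH:4]=[O:1]>>C[O:8][CH:4](N)[O:1][CH:3](C)C`, O8 of the ether carries a methyl group, C3 two methyl groups and a hydrogen, and in formamide C4 carries an amino group and a hydrogen beside its double bond to O1. What changes in this step is this: two carbon-oxygen bonds form, a carbon-oxygen bond breaks and a carbon-oxygen double bond becomes a single bond; the class of this step holds steps that start from two molecules, taken from a public data set and computed anew, that share one pattern of such changes with it. Membership goes by the changing bonds and by which of them share an atom, not by what else the molecules bear; the largest member has 10 non-hydrogen atoms. The ether `C[O:8][CH:3](C)C` enters the step through its C3-O8 bond, the link between the methoxy oxygen and the isopropyl carbon, and this bond breaks. Formamide, `N[CH:4]=[O:1]`, enters through its carbonyl unit, C4 and O1. O8, with its methyl group, becomes attached to the carbonyl carbon: O8-C4 forms. C3, with its two methyl groups and its hydrogen, becomes attached to the carbonyl oxygen: C3-O1 forms. C4-O1 drops to a single bond. At the saddle point the reacting atoms C3, O8, C4 and O1 form a ring of four atoms. In the product `C[O:8][CH:4](N)[O:1][CH:3](C)C`, C4 bears four different groups: the methoxy group through O8, the isopropoxy group through O1, the amino group and a hydrogen. All three species as drawn are neutral, and the product holds only single bonds. Geometries from B3LYP-D3(BJ)/def2-SVP; on them electronic energies in the gas phase, barriers from the separated molecules. From B3LYP/def2-SVP to B3LYP-D3(BJ)/def2-SVP this step's barrier goes from 75.9 kcal/mol to 70.5 kcal/mol: by -5.4 kcal/mol. Among the 102 steps of its class computed alike the median move is -4.5 kcal/mol; between -6.0 kcal/mol and -3.7 kcal/mol lie eight of ten: this step lies inside that span. The barrier at B3LYP-D3(BJ)/def2-SVP of a next step computed alike is estimated by its barrier at B3LYP/def2-SVP with the class's median added, give or take 1.5 kcal/mol: of the steps counted, eight of ten or more bear that out. If nothing is added, this step's barrier at B3LYP/def2-SVP is 5.4 kcal/mol off the one at B3LYP-D3(BJ)/def2-SVP; adding the median gives 71.4 kcal/mol and leaves 0.9 kcal/mol: within the allowance. This step belongs to the 102 steps counted.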